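Flanking groups first, then everything else in these notes. Take `c1(C)ccc2c(c1)[cH:5][c:1]([n:8](c2=O)[CH3:6])-[c:9]1[c:7](ccc[cH:2]1)[O:10]COC`, molecule A, where a benzene ring carrying a methoxymethyl ether meets the ring holding N8. Next to the axis of molecule A, N8 bears a methyl group, C5 bears a hydrogen, C7 bears an ether oxygen and C2 bears a hydrogen. Now take `c1([C@H]2[C@@H](C2)C(=O)O)[cH:13][c:14](-[c:18]2[c:17](cc3C(CC(N(C(C)C)c3[cH:11]2)=O)(C)C)[CH3:16])[c:12](cc1)[O:15]C(F)(F)F`, molecule B, where a fused benzene ring meets a second benzene ring carrying a trifluoromethyl ether. Of the four atoms beside the axis of molecule B, C17 bears a methyl group, C11 bears a hydrogen, C12 bears an ether oxygen and C13 bears a hydrogen. The source of both energies and geometries is OrbMol v2 (a neural network potential). Both moving parts are single bonds between two aromatic rings. The step, each time, is a biaryl-type turn through the plane. What is alike at the axis: each set of four holds a methyl, an ether oxygen and two hydrogens. What differs there: the methyl of A hangs on ring nitrogen, the methyl of B on ring carbon, and O10 carries a methoxymethyl chain while O15 carries a trifluoromethyl group. The molecules differ in more than the groups beside the axis. Away from the axis, A has a methyl on its fused benzene ring, and B has a lactam ring with an isopropyl group on nitrogen, plus a cyclopropane bearing a carboxylic acid.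

Next, the edges. Going through the plane brings C7 of molecule A past C5 and C2 past N8, and going through the plane brings C17 of molecule B past C13 and C11 past C12. Each edge sets a substituent against a hydrogen.

Geometry of A, with labels to keep straight: H5 sits on C5, H2 on C2, and H6 on the methyl of N8. At the saddle point the angle between the two ring planes of molecule A comes to 16°; it is about 65° at the start and about 65° at the end. On the edge where C7 of molecule A faces C5, the closest contact at the saddle point is O10···H5 at 2.00 Å, and where C2 of molecule A passes N8, H2···H6 closes to 1.91 Å at the transition state. C9-C1 of molecule A is 1.49 Å at the start, 1.51 Å at the transition state and 1.49 Å at the end.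

Geometry of B: H16 belongs to the methyl on C17, H13 to C13, H11 to C11, and O15 is the ether oxygen. The twist about C18-C14 of molecule B reads 3° in the transition structure, against about 60° at the start and about 65° at the end. At the transition state, where C17 of molecule B meets C13, H16···H13 is down to 1.88 Å, and at the transition state, where C11 of molecule B meets C12, H11···O15 is down to 2.00 Å. C18-C14 of molecule B moves from 1.49 Å through 1.51 Å in the transition structure to 1.49 Å.

Energies last. The measure is gas-phase electronic energy, from the first minimum. The computation finds a saddle point 19.8 kcal/mol above the start for molecule A and a saddle point 13.3 kcal/mol above the start for molecule B. One starting conformer of each molecule was followed. The end of molecule A lies at 0.3 kcal/mol against the start, which counts as level. The potential stands in for ωB97M-V with def2-TZVPD. The end of molecule B lies at 0.6 kcal/mol against the start, which counts as level. One saddle point was located in each molecule, and more may exist. Now put the two saddle points side by side. Molecule A has the higher barrier, 6.5 kcal/mol above that of molecule B.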